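`C[c:1]1[n:5][n:9][n:3](-c2ccccc2-c2cccc(F)c2)[n:2]1`

A methyl group sits on C1, the one carbon of the ring. N3 carries a phenyl ring, and the ring position next to that attachment bears a second aryl ring with a fluorine on it. The reactant holds a five-membered ring of one carbon and four nitrogens. N2 lies between C1 and N3, while N5 and N9 are bonded to each other and link C1 to N3 along the other edge.

The reaction as drawn is `C[c:1]1[n:5][n:9][n:3](-c2ccccc2-c2cccc(F)c2)[n:2]1>>C[C:1]#[N+:2][N-:3]c1ccccc1-c1cccc(F)c1.[N:5]#[N:9]`. As drawn, from left to right, this step is a loss of dinitrogen from a 2-substituted tetrazole to a nitrile imine.

Which bonds are lost? Two bonds break, C1-N5 and N3-N9. N5 and N9 leave as dinitrogen, drawn with a triple bond between them. C1, N2 and N3 remain as a chain, with a triple bond drawn between C1 and N2, a positive formal charge on N2 and a negative one on N3. The methyl group stays on C1 and the aryl group on N3.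

How high is the saddle point between these two sides, and how much energy separates them? The saddle point and the minima on both sides were optimised at B3LYP-D3(BJ)/def2-SVP in the gas phase. Unless the sentence names something else, read every energy as electronic energy at B3LYP-D3(BJ)/def2-SVP in the gas phase and every barrier as measured from the reactant at its lowest located minimum. On these structures the step faces a 36.5 kcal/mol barrier in electronic energy above the reactant at its lowest located minimum at B3LYP-D3(BJ)/def2-SVP in the gas phase. For the whole step the calculation has a reaction energy that comes to 18.8 kcal/mol in electronic energy between the separate, relaxed molecules of the two sides at B3LYP-D3(BJ)/def2-SVP in the gas phase.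

How far do these numbers differ from level to level? Each other level is a single-point energy on those same structures. The next one to ask is PBE0-D3(BJ)/def2-TZVP. Here the step faces a 43.2 kcal/mol barrier in electronic energy above the reactant at its lowest located minimum at PBE0-D3(BJ)/def2-TZVP//B3LYP-D3(BJ)/def2-SVP in the gas phase. The two sides come out with a reaction energy that comes to 24.6 kcal/mol in electronic energy between the separate, relaxed molecules of the two sides at PBE0-D3(BJ)/def2-TZVP//B3LYP-D3(BJ)/def2-SVP in the gas phase. Set against B3LYP-D3(BJ)/def2-SVP, PBE0-D3(BJ)/def2-TZVP//B3LYP-D3(BJ)/def2-SVP raises the barrier, counted from the reactant at its lowest located minimum, by 6.7 kcal/mol; both barriers are in electronic energy in the gas phase.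

What remains is ωB97X-D/6-311+G(d,p), the third level on these structures. What does it assign to the same saddle point? The calculation now has a 44.7 kcal/mol barrier in electronic energy above the reactant at its lowest located minimum at ωB97X-D/6-311+G(d,p)//B3LYP-D3(BJ)/def2-SVP in the gas phase. For the two sides it has a reaction energy that comes to 21.2 kcal/mol in electronic energy between the separate, relaxed molecules of the two sides at ωB97X-D/6-311+G(d,p)//B3LYP-D3(BJ)/def2-SVP in the gas phase. Set against B3LYP-D3(BJ)/def2-SVP, ωB97X-D/6-311+G(d,p)//B3LYP-D3(BJ)/def2-SVP raises the barrier, counted from the reactant at its lowest located minimum, by 8.2 kcal/mol; both barriers are in electronic energy in the gas phase.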